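The two partners are `O=c1o[cH:4][cH:8][cH:6][cH:7]1` and `O=C1C[C:2](=[CH2:1])C(=O)O1`. In the first, a six-membered ring holds a ring oxygen and a carbonyl carbon next to it. C4 is bonded to the ring oxygen, C7 is bonded to the carbonyl carbon, and C8 and C6 lie between them, so the four labelled carbons make a chain. In the second, a five-membered cyclic anhydride carries a double bond that points out of the ring. Its ring atom C2 is bonded to one of the anhydride carbonyl carbons and to the ring methylene group, while C1 is a methylene end with two hydrogens. The product is `O=C1C[C@@:2]2(C(=O)O1)[C@H:7]1C(=O)O[C@H:4]([CH:8]=[CH:6]1)[CH2:1]2`. In it C7-C2 forms and C4-C1 forms, so a new six-membered carbon ring closes. C6-C8 rises to a double bond. C7-C6 drops to a single bond, C8-C4 drops to a single bond, and C2-C1 drops to a single bond. C2 ends up shared by two rings and bears four carbon neighbours.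

From the structures the forecaster expected both new bonds to close through a single transition state, so that the path would run in one stage. The forecaster reasoned, mistakenly, that the ring oxygen enriches C4 through its lone pair, while C7 beside the carbonyl group should be the electron-poor end of the chain; in fact these two groups make C7 the electron-rich end and C4 the electron-poor one. The forecaster thought that C1 would be the electrophilic site of the double bond, and that it would also be the more open carbon. C4-C1 was therefore expected to change before C7-C2. The forecaster argued that the ring must give up its delocalization and that the double bond should be only moderately activated. The forecaster expected a central transition state.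

For the bonds, the bond orders are of Wiberg's kind, in the IAO basis. For the energies, what follows is electronic energy at B3LYP-D3(BJ)/def2-SVP in the gas phase wherever nothing else is named, with each barrier counted from the complex of the two partners. The place to look at the reactant end of the path is the pair of gaps between the partners: 3% into the stretch of the path in which the bonds change, the electronic energy at B3LYP-D3(BJ)/def2-SVP in the gas phase stands at 9.0 kcal/mol above the complex of the two partners; C7-C2 is 2.86 Å long (bond order 0.04), C4-C1 is 2.51 Å long (0.08). The next thing to look for is the top of the profile, and the transition state comes at 40% of the stretch of the path in which the bonds change. The calculation gives a 21.7 kcal/mol barrier in electronic energy above the complex of the two partners at B3LYP-D3(BJ)/def2-SVP in the gas phase. Beside it stands a 24.9 kcal/mol barrier in electronic energy above the complex of the two partners at ωB97M-V/def2-TZVP//B3LYP-D3(BJ)/def2-SVP in the gas phase. On the height, the blind forecast of 23.0 kcal/mol for the barrier in electronic energy above the complex of the two partners at B3LYP-D3(BJ)/def2-SVP in the gas phase came out 1.3 kcal/mol too high, which counts as a hit. On the place of the top, the blind forecast that the transition state would be central does not hold: judged by how far the bond changes have come, the transition state is early. Beyond the top the same two gaps are worth a second look: 51% into the stretch of the path in which the bonds change, the electronic energy at B3LYP-D3(BJ)/def2-SVP in the gas phase stands at 19.3 kcal/mol above the complex of the two partners; C7-C2 is 2.45 Å long (bond order 0.35), C4-C1 is 1.80 Å long (0.71). On the sequence, the blind forecast that C4-C1 would change before C7-C2 along the path holds: along the path C4-C1 changes before C7-C2. On the shape of the path, the forecast that the path would run in one stage holds: along the path the bonds change in one stage.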